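`CC(C)[C:7]1([C:1](=O)[N:6]=[N+:4]=[N-:2])CC1`

Student: What happens to this loss of dinitrogen when the isopropyl group on C7 is replaced by a methoxymethyl group?

Tutor: Start with the two molecules as drawn, `CC(C)[C:7]1([C:1](=O)[N:6]=[N+:4]=[N-:2])CC1` and `COC[C:7]1([C:1](=O)[N:6]=[N+:4]=[N-:2])CC1`. Each has a cyclopropane ring, and one ring carbon, C7, carries the acyl azide chain through the carbonyl carbon C1. That same carbon also holds the group we are changing, and nothing else differs. Now see what must happen in the reaction. C7-C1 breaks, C7-N6 forms and N6-N4 breaks, giving the product `CC(C)C1(N=C=O)CC1` or `COCC1(N=C=O)CC1` along with `N#N`. The change therefore sits directly on an atom that loses one bond and gains another.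

The forecaster reasoned that C7 would carry a share of positive charge at the transition state. Groups that push electron density into C7 should lower the barrier, and groups that pull it away should raise it. The forecaster judged the isopropyl group a mild donor. It reasoned that the oxygen of the methoxymethyl group would make C7 slightly poorer in electrons. The forecaster expected the isopropyl member to have the lower barrier, and it thought the partial charge would limit the gap.

To put numbers on this, energies are given in electronic energy at ωB97M-V/def2-TZVP//B3LYP-D3(BJ)/def2-SVP in the gas phase, unless something else is named, and a barrier is counted from the reactant at its lowest located minimum. On the order of the two barriers, the blind forecast that the isopropyl member would have the lower barrier holds: the barrier in electronic energy above the reactant at its lowest located minimum at ωB97M-V/def2-TZVP//B3LYP-D3(BJ)/def2-SVP in the gas phase for the isopropyl member, 30.5 kcal/mol, is lower than that for the methoxymethyl member, 32.3 kcal/mol. The blind forecast of 1.5 kcal/mol for the gap by which the isopropyl member would lie below the other, both barriers taken in electronic energy above the reactant at its lowest located minimum at ωB97M-V/def2-TZVP//B3LYP-D3(BJ)/def2-SVP in the gas phase, came out 0.3 kcal/mol too small, which counts as a hit. Going from the methoxymethyl member to the isopropyl member, the barrier in electronic energy above the reactant at its lowest located minimum at ωB97M-V/def2-TZVP//B3LYP-D3(BJ)/def2-SVP in the gas phase of the isopropyl member lies 1.8 kcal/mol below that of the methoxymethyl member.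

Now look inside each transition state, beginning at C7, the atom that bears the group. Charges are IAO charges and bond orders are Wiberg bond orders in the IAO basis, at B3LYP-D3(BJ)/def2-SVP. For the forming bond, at the transition state of the isopropyl member, C7-N6 is less advanced than N6-N4, and at the transition state of the methoxymethyl member, C7-N6 is less advanced than N6-N4. Turning to the breaking bond on C7, at the transition state of the isopropyl member, N6-N4 is further along than C7-C1, and N6-N4 is further along than C7-C1 at the transition state of the methoxymethyl member. As for the place on the path, the transition state is early in both members. Comparing the members bond by bond and atom by atom, the two members are about the same in the share of its change in bond order that C7-N6 has made, the share of its change in bond order that C7-C1 has made, the share of its change in bond order that N6-N4 has made, the charge on C7, the charge on C1, the charge on N6 and the charge on N4, all at the transition state. At the end of the step, the reaction energy in electronic energy between the separate, relaxed molecules of the two sides at ωB97M-V/def2-TZVP//B3LYP-D3(BJ)/def2-SVP in the gas phase for the methoxymethyl member, -51.2 kcal/mol, and that for the isopropyl member, -51.8 kcal/mol, are about the same. For the method that supplied the geometries, the barrier in electronic energy above the reactant at its lowest located minimum at B3LYP-D3(BJ)/def2-SVP in the gas phase for the methoxymethyl member, 41.2 kcal/mol, is higher than that for the isopropyl member, 38.7 kcal/mol.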